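`[CH:9]#[N+:7][CH2-:2].[CH2:6]=[O:8]>>[CH:9]1=[N:7][CH2:2][O:8][CH2:6]1`

`C[C:9]#[N+:7][CH2-:2].[CH2:6]=[O:8]>>C[C:9]1=[N:7][CH2:2][O:8][CH2:6]1`

One class holds both reactions shown: taken from left to right as drawn, either one is a 1,3-dipolar cycloaddition of a nitrile ylide to a carbonyl group.

In the hydrogen member and the methyl member alike, the left-hand side pairs a nitrile ylide, its chain running C9, N7, C2, with a carbonyl partner in which C6 is doubly bonded to O8. The ylide carries a formal positive charge on N7 and a formal negative charge on C2. The right-hand side of each reaction is one molecule with a five-membered ring. Its ring atoms run C9, N7, C2, O8, C6. Two new bonds stand there, C9-C6 and C2-O8, and no pair of atoms has lost its bond. C6-O8 drops to a single bond, the carbon-nitrogen triple bond appears as a double bond, and both formal charges are gone. The one changed group is a hydrogen in the hydrogen member and a methyl group in the methyl member. On both sides it sits directly on C9, an atom whose bonds change.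

Neither the kind of energy nor the level changes: each number is an electronic reaction energy at B3LYP-D3(BJ)/def2-SVP; which member has the lower, that is the more negative, reaction energy is said only for differences above 1.0 kcal/mol; a reaction energy is, for both members, the difference between the separate, relaxed molecules of the two sides, left-hand side subtracted from right-hand side; the structures of reactants and products were optimised once, in the gas phase, and both media use them.

For the reaction energy in the gas phase the calculation returns -59.4 kcal/mol for the hydrogen member and -61.4 kcal/mol for the methyl member: the methyl member is lower in reaction energy by 2.0 kcal/mol.

In a conductor-like polarizable continuum model of acetonitrile the reaction energy of the hydrogen member is -57.8 kcal/mol and that of the methyl member -60.3 kcal/mol, so that the methyl member lies 2.5 kcal/mol lower.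

The difference, the methyl member's reaction energy less the hydrogen member's, is itself a reaction energy: that of a formal exchange, the methyl member's reaction run forwards and the hydrogen member's run backwards.

Between the gas phase and the conductor-like model of acetonitrile the shifts in reaction energy are +1.6 kcal/mol for the hydrogen member, +1.1 kcal/mol for the methyl member; that takes the difference from -2.0 kcal/mol to -2.5 kcal/mol: a change of 0.5 kcal/mol.

From 39 reactions of this class 38 pairs were formed and counted: by size, reaction energies shift by 2.2 kcal/mol in the median and differences change by 0.3 kcal/mol; eight in ten differences change by no more than 0.6 kcal/mol; of 26 pairs with a lower member in the gas phase, that member is still the lower in the conductor-like model of acetonitrile in 24, the other one in none, and the call is too close in 2; this pair is one of the pairs counted for the class.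

In the case of one more pair from this class, no correction is applied: the difference in the gas phase is taken over in the conductor-like model of acetonitrile, and eight times out of ten that misses by 0.6 kcal/mol or less; of the 26 ranked pairs the ranking survives in 24; a difference changes by 0.3 kcal/mol in the median, a reaction energy on its own shifts by 2.2 kcal/mol: at least twice as much; agreement between the two settings is counted; the accuracy of the continuum model is a separate matter.

In this pair the difference changes by 0.5 kcal/mol, within the rule's 0.6 kcal/mol; the methyl member stays the lower member, in the gas phase and in the conductor-like model of acetonitrile.

How often such an estimate holds was counted on some computed cases of the class; for further cases it may hold less often.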